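Which bonds change between the labelled atoms of this step, and how far, which way and with what margin is its barrier corrected? In the reactant `COC(=O)[C@H:2]([F:4])[CH2:9][SiH3:8]`, C2 carries the fluorine F4, one hydrogen and the methyl ester group, and its neighbour C9 is a methylene carbon carrying the silyl group at Si8, whose silicon bears three hydrogens; the products are `COC(=O)[CH:2]=[CH2:9]` and `[F:4][SiH3:8]`. As drawn, from left to right, this step is a four-centre beta-elimination of a 2-substituted ethylsilane. Four atoms react: C2, C9, Si8 and F4. Two bonds break, C2-F4 and Si8-C9, and one forms, Si8-F4. C9-C2 rises to a double bond, with the ester group and one hydrogen on C2 and two hydrogens on C9; Si8 now bears F4. The two barriers told here count from the reactant at its lowest located minimum; in this class one molecule passes through the saddle point; all at B3LYP-D3(BJ)/def2-SVP in the gas phase, the geometries and harmonic frequencies too. The energy that vibrations keep at absolute zero, the zero-point energy, differs between starting point and saddle point: that difference is added to the electronic barrier. -1.7 kcal/mol: that is the correction of this step, whose barrier is 35.7 kcal/mol in electronic energy and 34.0 kcal/mol with zero-point energy. Over 138 counted steps of the class: a median correction of -1.5 kcal/mol, -1.8 kcal/mol to -1.1 kcal/mol for four in five; this step's correction lies inside that range. Taking 1.5 kcal/mol off the electronic barrier of each of these steps gave the one with zero-point energy to within 0.4 kcal/mol in at least four cases in five: the margin to keep. On this step the rule predicts 34.2 kcal/mol, the calculation finds 34.0 kcal/mol, 0.2 kcal/mol away, inside the margin.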